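The forecaster could see the structures and the bonds that change, along with the level and the medium; it could see no number of the calculation. You get the same view now. Look at the drawing: `c1cncc(C[C:8](Cc2cccnc2)=[O+:6][O-:5])c1>>c1cncc(C[C:8]2(Cc3cccnc3)[O:5][O:6]2)c1`.

The step drawn here, read from left to right, is a closure of a carbonyl oxide to a dioxirane.

What can you read off the drawing? On the left, C8 carries two methylene arms, and each arm ends in a pyridine ring. C8 is double-bonded to O6, and O6 is bonded to the terminal O5. O6 bears the formal positive charge and O5 the formal negative one. On the right, C8 is bonded to both oxygens, and those oxygens are bonded to each other. The product has a three-membered ring. Which bonds change? C8-O5 forms, C8-O6 drops to a single bond, and nothing in the drawing breaks.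

Now, what would somebody with only this drawing say? The forecaster reasoned that a saturated carbon separates each ring from C8. It reasoned that the arms would act as ordinary alkyl groups. The forecaster argued that two such groups should make this carbonyl oxide a bit more stable than the parent. It expected a slightly higher closure barrier than in the simplest case. It expected the free energy correction to be small because the step is unimolecular and fairly tight. The forecaster judged the product to be the more stable isomer, so the transition state should come early. The forecaster expected the forming bond to be still long there, with the ring only partly closed.

So how high is the climb? Barriers are counted from the reactant at its lowest located minimum; unless something else is named they are given in free energy (low modes after Grimme, 1 atm), in the gas phase, at M06-2X/def2-TZVP//B3LYP-D3(BJ)/def2-SVP. The climb from the carbonyl oxide comes out as a barrier of 21.2 kcal/mol in free energy (low modes after Grimme, 1 atm) above the reactant at its lowest located minimum at M06-2X/def2-TZVP//B3LYP-D3(BJ)/def2-SVP in the gas phase. The blind forecast of 21.0 kcal/mol for the barrier in free energy (low modes after Grimme, 1 atm) above the reactant at its lowest located minimum at M06-2X/def2-TZVP//B3LYP-D3(BJ)/def2-SVP in the gas phase came out 0.2 kcal/mol too low, which counts as a hit.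

And the two ends of the step? Between them lies a -24.0 kcal/mol reaction energy in free energy (low modes after Grimme, 1 atm) between the separate, relaxed molecules of the two sides at M06-2X/def2-TZVP//B3LYP-D3(BJ)/def2-SVP in the gas phase. What happens along the way? The path has a single stage.

Now look at the ring closure itself. How far apart are the two atoms that join? The optimised structures show a C8-O5 distance of 1.40 Å at the product end of the path and a C8-O5 distance of 2.03 Å at the transition state. The forecast of 1.97 Å for C8-O5 came out 0.06 Å too short, which counts as a hit.

Distance is one way to follow the closure, and the electrons offer another. Bond orders are Wiberg bond orders in the IAO basis and charges are IAO charges, at B3LYP-D3(BJ)/def2-SVP. Take the two atoms that join. C8 has 0.32 e on C8 at the reactant end of the path and 0.43 e on C8 at the transition state. For O5 you read -0.47 e on O5 at the reactant end of the path and -0.44 e on O5 at the transition state.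

Where do the bonds stand at the saddle point? The computed structure holds a bond order of 0.35 for C8-O5 and a bond order of 1.33 for C8-O6. C8-O5 stands at 10% of its change in bond order. The blind forecast that the transition state would be early holds: the transition state is early.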